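Question: for the step `[O:4]=[CH2:1].O=[C:9]=[N:6][OH:3]>>O=[C:9]([N:6]1[O:4][CH2:1]1)[OH:3]`, how do the bonds change along the path, where does the transition state lie, and how high is the barrier?

The structures come first. The partner `[O:4]=[CH2:1]` is a carbonyl group whose carbon C1 carries two hydrogens and whose oxygen is O4. The partner `O=[C:9]=[N:6][OH:3]` is a cumulated chain: an unlabelled oxygen is doubly bonded to C9, C9 is doubly bonded to N6, and N6 bears the hydroxyl oxygen O3. In the product `O=[C:9]([N:6]1[O:4][CH2:1]1)[OH:3]` the atoms N6, O4 and C1 make a three-membered ring, and the hydroxyl group sits on C9. Reading one drawing against the other, C1-N6 forms and N6-O4 forms, so the ring closes across the former carbonyl group. C9-O3 forms, and N6-O3 breaks, so the hydroxyl group moves from nitrogen to the neighbouring carbon. N6-C9 drops to a single bond, and C1-O4 drops to a single bond.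

What would one expect from the drawings alone? The forecaster mistook the lone pair on N6 for the only nucleophilic site, though the oxygens carry lone pairs too, and reasoned that C1 was a very electrophilic carbon. It expected the attack of N6 on C1 to open the path. The forecaster thought that the hydroxyl migration would become favourable only once nitrogen had given its lone pair away, so N6-O3 should change after C1-N6. One barrier was expected, crossed in two recognisable stages, with the attack in one and the migration and ring closure in the other. The forecaster judged that the transition state would be late. The forecaster argued that a poorly nucleophilic nitrogen, a new three-membered ring and a migrating oxygen at one saddle point without a proton relay should make the barrier high.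

Now the path itself, from the reactant end. Two conventions apply throughout: barriers are counted from the complex of the two partners; unless something else is named they are given in electronic energy, in the gas phase, at B3LYP-D3(BJ)/def2-SVP. In addition, the bond orders are of Wiberg's kind, in the IAO basis and the charges are IAO charges.

The place to look in the middle of the stretch is the hydroxyl oxygen O3, held between N6 and C9, and beside it the two contacts from N6 to the carbonyl group. The calculation gives that at 50% of the stretch of the path in which the bonds change the electronic energy at B3LYP-D3(BJ)/def2-SVP in the gas phase is 36.8 kcal/mol above the complex of the two partners, with C9-O3 at 1.48 Å (bond order 0.71), C1-N6 at 2.19 Å (0.17), N6-O4 at 2.23 Å (0.17), N6-O3 at 1.87 Å (0.51).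

Where is the top? According to the calculation, the transition state comes at 55% of the stretch of the path in which the bonds change. On its position: the blind forecast that the transition state would be late does not hold: judged by how far the bond changes have come, the transition state is central.

Beyond the top, the thing to look at is the ring, that is the two bonds from N6 to C1 and O4, set against what remains between N6 and O3. The calculation finds that at 75% of the stretch of the path in which the bonds change the electronic energy at B3LYP-D3(BJ)/def2-SVP in the gas phase is 30.1 kcal/mol above the complex of the two partners, with C9-O3 at 1.41 Å (bond order 0.90), C1-N6 at 1.83 Å (0.57), N6-O4 at 1.93 Å (0.57), N6-O3 at 2.10 Å (0.19).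

Which changes come in which sequence? For the migration end against the ring, along the path C9-O3 changes before C1-N6, and along the path N6-O4 lags behind N6-O3. On the sequence: the blind forecast that C1-N6 would change before N6-O3 along the path does not hold: along the path N6-O3 changes before C1-N6. On the shape of the path: the forecast that the path would run in two stages does not hold: along the path the bonds change in one stage.

How high is the climb? The calculation gives a 37.2 kcal/mol barrier in electronic energy above the complex of the two partners at B3LYP-D3(BJ)/def2-SVP in the gas phase. The same geometries give a 35.5 kcal/mol barrier in electronic energy above the complex of the two partners at ωB97M-V/def2-TZVP//B3LYP-D3(BJ)/def2-SVP in the gas phase. On the height: the blind forecast of 50.0 kcal/mol for the barrier in electronic energy above the complex of the two partners at B3LYP-D3(BJ)/def2-SVP in the gas phase came out 12.8 kcal/mol too high.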